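The reactant `[H]/[N:9]=[N:6]\C[CH:5]=[C:1](O)[OH:7]` carries two hydroxyl groups on C1, and C1 is drawn with a double bond to C5. One of these hydroxyl groups is O7 with its hydrogen H7. C5 is joined through a methylene group to N6. N6 is doubly bonded to N9, and N9 bears a hydrogen of its own. The product `O[C:1](=[O:7])[CH:5]1C[N:6]1[NH2:9]` is a carboxylic acid on a three-membered ring made of C5, the methylene carbon and N6, with an amino group on N6. Reading one structure against the other gives the changes. C5-N6 forms and closes the small ring. N9-H7 forms. O7-H7 breaks. C1-O7 rises to a double bond, C1-C5 drops to a single bond, and N6-N9 drops to a single bond. At the transition state the reacting atoms form a ring of six atoms.

From the structures alone, the forecaster reasoned that C5 is the nucleophilic end of an enol and would attack N6. It reasoned that making the acid and the new bond to hydrogen should drive the step, while the small ring and the lost nitrogen-nitrogen double bond would work against it. The forecaster judged the single methylene tether to force a tight angle and the diazene nitrogen to be a weak electrophile, and from this it guessed its barrier. The forecaster argued that electron density pushed onto the diazene would make N9 basic only after the carbon-nitrogen bond had begun to form, so that the hydrogen shift should come second. It therefore pictured one saddle point on a path that would behave as two stages. The forecaster thought both events would be partly done at the saddle point, and it expected a central transition state.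

Two conventions apply to the numbers: what follows is electronic energy at B3LYP-D3(BJ)/def2-SVP in the gas phase wherever nothing else is named, with each barrier counted from the minimum at the reactant end of the path, and the bond orders are of Wiberg's kind, in the IAO basis. The place to look at is the top of the path, where H7 stands between O7 and N9 while C5 faces N6: at 40% of the stretch of the path in which the bonds change the electronic energy at B3LYP-D3(BJ)/def2-SVP in the gas phase is 42.0 kcal/mol above the minimum at the reactant end of the path, with N9-H7 at 1.43 Å (bond order 0.36), C5-N6 at 2.06 Å (0.30), O7-H7 at 1.16 Å (0.51). For the two bonds to H7, at the transition state, O7-H7 and N9-H7 are about equally far along. On the location of this point, the blind forecast that the transition state would be central does not hold: judged by how far the bond changes have come, the transition state is early. The height of the climb comes out as a barrier in electronic energy above the minimum at the reactant end of the path at B3LYP-D3(BJ)/def2-SVP in the gas phase that comes to 42.0 kcal/mol. A single-point energy on the same geometry yields a barrier in electronic energy above the minimum at the reactant end of the path at ωB97M-V/def2-TZVP//B3LYP-D3(BJ)/def2-SVP in the gas phase that comes to 48.3 kcal/mol. The blind forecast of 28.0 kcal/mol for the barrier in electronic energy above the minimum at the reactant end of the path at B3LYP-D3(BJ)/def2-SVP in the gas phase was 14.0 kcal/mol too low.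

Beyond the top, the thing to watch is the distance between C5 and N6, along with where H7 now sits. On the product side, at 74% of the stretch of the path in which the bonds change the electronic energy at B3LYP-D3(BJ)/def2-SVP in the gas phase is 15.8 kcal/mol above the minimum at the reactant end of the path, with N9-H7 at 1.02 Å (bond order 0.86), C5-N6 at 1.91 Å (0.65), O7-H7 at 1.99 Å (0.04). As to the sequence of the two new bonds, the blind forecast that C5-N6 would change before N9-H7 along the path has the numbers leaning against it: they put N9-H7 ahead, though not by enough on every measure for a firm call. Regarding the shape of the profile, the forecast that the path would run in two stages does not hold: the path has a single stage.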